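Read the two molecules as drawn. In `C[C:2]([CH:6]=[CH2:1])=[CH2:8]` four carbons run in a row, C1, C6, C2 and C8, with double bonds C1-C6 and C2-C8 and a single bond C6-C2 between them. C2 carries a methyl group; C1 and C8 are methylene ends, and C6 bears one hydrogen. In `O=C1OC[CH:4]=[CH:9]1` the double bond C4-C9 lies inside a five-membered lactone ring. C9 is bonded to the carbonyl carbon, and C4 to the ring methylene group that is attached to the ring oxygen.

Which bonds must change to reach `C[C:2]1=[CH:6][CH2:1][C@H:4]2COC(=O)[C@H:9]2[CH2:8]1`? C1-C4 forms and C8-C9 forms, so a new carbocycle is fused to the lactone along C4-C9. C1-C6 drops to a single bond, C2-C8 drops to a single bond and C4-C9 drops to a single bond, while C6-C2 rises to a double bond. The methyl group ends up on the new double bond, and C4 and C9 become stereocentres.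

What does the saddle point look like? There the reacting atoms form a ring of six atoms, and the approach is endo. The saddle point and the minima on both sides were optimised at B3LYP-D3(BJ)/def2-SVP in the gas phase; each further level is a single point on those structures.

How high is the barrier, and by how much does the number differ among these levels? A convention comes before any energy: unless something else is named, an energy here is an electronic energy at B3LYP-D3(BJ)/def2-SVP in the gas phase, and a barrier is counted from the separated molecules. On its own structures the calculation finds a 12.6 kcal/mol barrier in electronic energy above the separated molecules at B3LYP-D3(BJ)/def2-SVP in the gas phase.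

What do the two B3LYP levels that lack the D3(BJ) term give? One single point yields a 23.2 kcal/mol barrier in electronic energy above the separated molecules at B3LYP/6-31G(d)//B3LYP-D3(BJ)/def2-SVP in the gas phase. The other yields a 23.4 kcal/mol barrier in electronic energy above the separated molecules at B3LYP/def2-SVP//B3LYP-D3(BJ)/def2-SVP in the gas phase.

And the three remaining levels? The computed values are a 16.5 kcal/mol barrier in electronic energy above the separated molecules at ωB97X-D/def2-SVP//B3LYP-D3(BJ)/def2-SVP in the gas phase and a 21.1 kcal/mol barrier in electronic energy above the separated molecules at ωB97X-D/def2-TZVP//B3LYP-D3(BJ)/def2-SVP in the gas phase. The remaining single point has a 19.8 kcal/mol barrier in electronic energy above the separated molecules at ωB97M-V/def2-TZVP//B3LYP-D3(BJ)/def2-SVP in the gas phase.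

What is released on ring closure? The geometry's own level has a reaction energy of -44.7 kcal/mol in electronic energy between the separate, relaxed molecules of the two sides at B3LYP-D3(BJ)/def2-SVP in the gas phase. Next stand a reaction energy of -36.2 kcal/mol in electronic energy between the separate, relaxed molecules of the two sides at B3LYP/6-31G(d)//B3LYP-D3(BJ)/def2-SVP in the gas phase and a reaction energy of -36.9 kcal/mol in electronic energy between the separate, relaxed molecules of the two sides at B3LYP/def2-SVP//B3LYP-D3(BJ)/def2-SVP in the gas phase. Then come a reaction energy of -52.4 kcal/mol in electronic energy between the separate, relaxed molecules of the two sides at ωB97X-D/def2-SVP//B3LYP-D3(BJ)/def2-SVP in the gas phase and a reaction energy of -43.8 kcal/mol in electronic energy between the separate, relaxed molecules of the two sides at ωB97X-D/def2-TZVP//B3LYP-D3(BJ)/def2-SVP in the gas phase. The list closes with a reaction energy of -44.3 kcal/mol in electronic energy between the separate, relaxed molecules of the two sides at ωB97M-V/def2-TZVP//B3LYP-D3(BJ)/def2-SVP in the gas phase.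

How does each barrier stand against that of the geometry's own level? In electronic energy in the gas phase, the change from B3LYP-D3(BJ)/def2-SVP to B3LYP/6-31G(d)//B3LYP-D3(BJ)/def2-SVP raises the barrier, counted from the separated molecules, by 10.6 kcal/mol. In electronic energy in the gas phase, the change from B3LYP-D3(BJ)/def2-SVP to B3LYP/def2-SVP//B3LYP-D3(BJ)/def2-SVP raises the barrier, counted from the separated molecules, by 10.7 kcal/mol. In electronic energy in the gas phase, the change from B3LYP-D3(BJ)/def2-SVP to ωB97X-D/def2-SVP//B3LYP-D3(BJ)/def2-SVP raises the barrier, counted from the separated molecules, by 3.9 kcal/mol. In electronic energy in the gas phase, the change from B3LYP-D3(BJ)/def2-SVP to ωB97X-D/def2-TZVP//B3LYP-D3(BJ)/def2-SVP raises the barrier, counted from the separated molecules, by 8.5 kcal/mol. In electronic energy in the gas phase, the change from B3LYP-D3(BJ)/def2-SVP to ωB97M-V/def2-TZVP//B3LYP-D3(BJ)/def2-SVP raises the barrier, counted from the separated molecules, by 7.2 kcal/mol.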